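In `Cl[C:2]([CH:4]=[CH2:5])=[CH2:8]` a chlorine atom sits on C2, an inner carbon of the four-carbon chain C5, C4, C2, C8; both chain ends, C5 and C8, are unsubstituted methylene groups. In `CNC(=O)[CH:6]=[CH2:7]` the alkene carbon C6 carries the N-methyl amide group through its carbonyl carbon, and C7 is a plain methylene end. The two molecules combine as `Cl[C:2]([CH:4]=[CH2:5])=[CH2:8].CNC(=O)[CH:6]=[CH2:7]>>CNC(=O)[C@@H:6]1[CH2:8][C:2](Cl)=[CH:4][CH2:5][CH2:7]1`. Two bonds form: C5-C7 is a new bond between the two methylene ends, and C8-C6 is a new bond that joins the methylene next to the chlorine-bearing carbon to the amide-bearing carbon. Within the chain, C5-C4 drops to a single bond, C2-C8 drops to a single bond, and C4-C2 rises to a double bond; in the alkene partner, C7-C6 drops to a single bond. The product `CNC(=O)[C@H:6]1[CH2:7][CH2:5][CH:4]=[C:2](Cl)[CH2:8]1` is a cyclohexene in which the chlorine stands on the remaining double bond and C6 has become a stereocentre. At the saddle point the reacting atoms form a ring of six atoms, with the chain s-cis and the approach endo. The saddle point and the minima on both sides were optimised at B3LYP-D3(BJ)/def2-SVP in the gas phase; every other level enters as a single-point energy on those structures.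

How high is the barrier of this step, and what does each of the other levels make of it? A convention comes before any energy: unless something else is named, an energy here is an electronic energy at B3LYP-D3(BJ)/def2-SVP in the gas phase, and a barrier is counted from the separated molecules. The optimisation's own level yields a barrier in electronic energy above the separated molecules at B3LYP-D3(BJ)/def2-SVP in the gas phase that comes to 11.0 kcal/mol. With the dispersion term left out, the calculation gives a barrier in electronic energy above the separated molecules at B3LYP/def2-SVP//B3LYP-D3(BJ)/def2-SVP in the gas phase that comes to 22.0 kcal/mol. For the dispersion term itself, at B3LYP-D3(BJ)/def2-SVP, in electronic energy, the D3(BJ) dispersion term lowers the barrier, counted from the separated molecules, by 11.0 kcal/mol. Next in the series stands a barrier in electronic energy above the separated molecules at PBE0-D3(BJ)/def2-SVP//B3LYP-D3(BJ)/def2-SVP in the gas phase that comes to 9.5 kcal/mol. The same functional with the triple-zeta basis set has a barrier in electronic energy above the separated molecules at PBE0-D3(BJ)/def2-TZVP//B3LYP-D3(BJ)/def2-SVP in the gas phase that comes to 12.8 kcal/mol. The two remaining levels furnish a barrier in electronic energy above the separated molecules at ωB97M-V/def2-TZVP//B3LYP-D3(BJ)/def2-SVP in the gas phase that comes to 18.0 kcal/mol and a barrier in electronic energy above the separated molecules at ωB97X-D/def2-TZVP//B3LYP-D3(BJ)/def2-SVP in the gas phase that comes to 19.4 kcal/mol.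

What is the reaction energy of the ring closure? The computed values begin with a -47.7 kcal/mol reaction energy in electronic energy between the separate, relaxed molecules of the two sides at B3LYP-D3(BJ)/def2-SVP in the gas phase and a -40.7 kcal/mol reaction energy in electronic energy between the separate, relaxed molecules of the two sides at B3LYP/def2-SVP//B3LYP-D3(BJ)/def2-SVP in the gas phase. Then come a -58.0 kcal/mol reaction energy in electronic energy between the separate, relaxed molecules of the two sides at PBE0-D3(BJ)/def2-SVP//B3LYP-D3(BJ)/def2-SVP in the gas phase and a -52.3 kcal/mol reaction energy in electronic energy between the separate, relaxed molecules of the two sides at PBE0-D3(BJ)/def2-TZVP//B3LYP-D3(BJ)/def2-SVP in the gas phase. The series closes with a -48.3 kcal/mol reaction energy in electronic energy between the separate, relaxed molecules of the two sides at ωB97M-V/def2-TZVP//B3LYP-D3(BJ)/def2-SVP in the gas phase and a -48.7 kcal/mol reaction energy in electronic energy between the separate, relaxed molecules of the two sides at ωB97X-D/def2-TZVP//B3LYP-D3(BJ)/def2-SVP in the gas phase.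

Which way, and by how much, does each level shift the barrier against that of the geometry's own level? Going from B3LYP-D3(BJ)/def2-SVP to PBE0-D3(BJ)/def2-SVP//B3LYP-D3(BJ)/def2-SVP, in electronic energy in the gas phase, lowers the barrier, counted from the separated molecules, by 1.5 kcal/mol. Going from B3LYP-D3(BJ)/def2-SVP to PBE0-D3(BJ)/def2-TZVP//B3LYP-D3(BJ)/def2-SVP, in electronic energy in the gas phase, raises the barrier, counted from the separated molecules, by 1.8 kcal/mol. Going from B3LYP-D3(BJ)/def2-SVP to ωB97M-V/def2-TZVP//B3LYP-D3(BJ)/def2-SVP, in electronic energy in the gas phase, raises the barrier, counted from the separated molecules, by 7.0 kcal/mol. Going from B3LYP-D3(BJ)/def2-SVP to ωB97X-D/def2-TZVP//B3LYP-D3(BJ)/def2-SVP, in electronic energy in the gas phase, raises the barrier, counted from the separated molecules, by 8.4 kcal/mol.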